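Read from the drawn reaction `c1ccc([C:7]#[N+:5][CH2-:4])cc1.C1COC([C:2]#[CH:1])O1>>c1ccc([C:7]2=[N:5][CH2:4][CH:1]=[C:2]2C2OCCO2)cc1`, two bonds have to be made, C7-C2 and C4-C1, and none has to be broken. As drawn, from left to right, this step is a 1,3-dipolar cycloaddition of a nitrile ylide to an alkyne. The ylide, `[CH2-:4][N+:5]#[C:7]c1ccccc1`, is a chain of three heavy atoms. C4 is a methylene carbon with a formal negative charge, and it is singly bonded to N5, which has a formal positive charge. N5 is joined by a triple bond to C7, and C7 bears a phenyl group. The alkyne, `[CH:1]#[C:2]C1OCCO1`, has a terminal carbon, C1, that carries one hydrogen. Its other carbon, C2, is attached to a five-membered ring of three carbons and two oxygens, at the ring carbon that stands between the two oxygen atoms and bears one hydrogen. Each new bond joins an end of the ylide to a carbon of the alkyne: the phenyl-bearing carbon becomes the neighbour of the carbon with the oxygen ring, and the methylene carbon becomes the neighbour of the terminal carbon. The product, `[CH:1]1=[C:2](C2OCCO2)[C:7](c2ccccc2)=[N:5][CH2:4]1`, contains a new five-membered ring of four carbons and one nitrogen, made up of C7, N5, C4, C1 and C2. In this ring C7 bears the phenyl group and a double bond to N5, C4 is a neutral methylene carbon, and C1 bears one hydrogen. C2 bears the oxygen ring, and C2-C1, a triple bond in the alkyne, is a double bond. Gas phase, electronic energies, barriers from the complex of the two partners; the geometries come from B3LYP-D3(BJ)/def2-SVP. At M06-2X/def2-TZVP this step's barrier is 8.0 kcal/mol, at ωB97M-V/def2-TZVP 7.8 kcal/mol: a move by -0.2 kcal/mol. For that change the class's median is -0.2 kcal/mol over 42 steps computed alike; eight of ten lie between -0.5 kcal/mol and +0.3 kcal/mol; this step lies inside that span. A small median move, -0.2 kcal/mol: the allowance is what to mind; what carries over to a next step computed alike is the barrier at M06-2X/def2-TZVP plus the class's median, with an allowance of 0.5 kcal/mol, as an estimate of the barrier at ωB97M-V/def2-TZVP: of the steps counted, eight of ten or more bear that out. Taken as it is, this step's barrier at M06-2X/def2-TZVP misses the one at ωB97M-V/def2-TZVP by 0.2 kcal/mol; adding the median gives 7.8 kcal/mol and leaves 0.0 kcal/mol: within the allowance. This step is itself among the 42 steps counted.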